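`C[N:8]=[N+:7]=[N-:2].CC(C)OC[C:3]#[CH:9]`

Take the ring of five atoms in which the bonds change, N8, N7, N2, C9 and C3, and look at the step that builds it: `C[N:8]=[N+:7]=[N-:2].CC(C)OC[C:3]#[CH:9]>>CC(C)OC[c:3]1[n:8](C)[n:7][n:2][cH:9]1`. The step drawn here, read from left to right, is a 1,3-dipolar cycloaddition of an azide to an alkyne. What do you have on the left? You have methyl azide, `C[N:8]=[N+:7]=[N-:2]`, a chain of three nitrogens, N8, N7 and N2, with a methyl group on N8, a formal positive charge on N7 and a formal negative charge on N2. Its partner is `[CH:9]#[C:3]COC(C)C`, an alkyne with its triple bond between C3 and C9. C3 carries a methylene group, linked through an ether oxygen to an isopropyl group, and C9 carries a hydrogen. And on the right? You have one molecule, `CC(C)OC[c:3]1[cH:9][n:2][n:7][n:8]1C`, a triazole with no formal charges. Which bonds are new? You get two. N8-C3 forms, joining the methyl-bearing nitrogen to the carbon with the ether arm, and N2-C9 forms, joining the terminal nitrogen to the carbon with the hydrogen. Which bonds are gone? In the drawing, no bond breaks outright. N8-N7 drops to a single bond, and C3-C9, the triple bond of the alkyne, is now a ring bond. In this class two molecules become one; energies, geometries and harmonic frequencies alike come from B3LYP-D3(BJ)/def2-SVP, gas phase; both reaction energies are differences between the separate, relaxed molecules of the two sides, product side less reactant side; each species counts as an ideal gas at 1 atm, 298.15 K. For this step the calculation gives a reaction energy of -78.5 kcal/mol in electronic energy and of -59.8 kcal/mol in free energy: its correction is +18.7 kcal/mol. The entropy term alone comes to +14.8 kcal/mol: the product is one molecule where two moved and turned freely, and that motion is now vibration; beside the entropy term stands +3.9 kcal/mol of zero-point energy and thermal enthalpy. Class aside, over 22,021 computed steps in which two molecules become one, none larger than 28 non-hydrogen atoms, the median correction is +18.1 kcal/mol, four in five from +16.1 kcal/mol to +19.7 kcal/mol; where no class is known, add 18.1 kcal/mol to the electronic reaction energy and keep a margin of 2.0 kcal/mol. That margin comes from the classes counted, most of them cycloadditions, and does not hold for every class: many steps that join two molecules add only about 15 kcal/mol. +18.3 kcal/mol is the median correction of 427 counted steps of this one class; four in five of them lie from +16.9 kcal/mol to +19.8 kcal/mol; this step's own correction lies inside that range. Knowing the class sharpens the estimate: add 18.3 kcal/mol to the electronic reaction energy of a further step to reach the one in free energy, margin 1.5 kcal/mol, that range's farthest reach from its median; both margins are on the correction between the two kinds of energy, neither on the level's own error. This step by the coarser rule: -60.4 kcal/mol, against -59.8 kcal/mol from the calculation, a gap of 0.6 kcal/mol, inside that rule's margin of 2.0 kcal/mol. Worked with the class's median, -78.5 kcal/mol plus 18.3 kcal/mol comes to -60.2 kcal/mol, 0.4 kcal/mol from the computed -59.8 kcal/mol, inside the class's margin of 1.5 kcal/mol; on this step the class's rule is the closer of the two.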